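`[F:8][C:6][F:3].CC(C)(c1cccc([N+](=O)[O-])c1)[C:5]#[CH:9]`

Bonds to make: C6-C9 and C6-C5, running from the carbene carbon to the two alkyne carbons in `[F:8][C:6][F:3].CC(C)(c1cccc([N+](=O)[O-])c1)[C:5]#[CH:9]>>CC(C)(c1cccc([N+](=O)[O-])c1)[C:5]1=[CH:9][C@@:6]1([F:8])[F:3]`. The step drawn here, read from left to right, is an addition of a singlet carbene to an alkyne (a cyclopropene forms).

Left side, one partner: difluorocarbene, a neutral carbon C6 holding two atoms, F8 and F3, and no hydrogen. The other partner is a terminal alkyne. C9 is the end carbon and carries one hydrogen; C5 is the inner alkyne carbon and is joined to a side-chain carbon. That side-chain carbon bears two methyl groups and a phenyl ring, and the ring has a nitro group in the meta position, drawn with a positive nitrogen and a negative oxygen.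

Right side: one molecule, a cyclopropene. New on this side are C6-C9 and C6-C5, and with them a three-membered ring of C5, C9 and C6. Nothing is gone outright: no two atoms bonded on the left are apart on the right. C9-C5 is drawn as a triple bond on the left and as a double bond on the right, the one double bond of the ring. C6 has two bonded neighbours on the left and four on the right, F8 and F3 plus the two alkyne carbons. C5 ends up with three neighbours: C9, C6 and the side-chain carbon. C9 also has three: C5, C6 and its hydrogen.

By reaction energy is meant the difference between the separate, relaxed molecules of the two sides; the two levels differ in how the energy is computed, not in the structures: the geometries are those of B3LYP-D3(BJ)/def2-SVP; the comparison is of electronic energies in the gas phase. This step's reaction energy reads -58.6 kcal/mol at B3LYP-D3(BJ)/def2-SVP and -51.0 kcal/mol at ωB97M-V/def2-TZVP: the reaction energy shifts by +7.6 kcal/mol. For this class (239 counted steps), the median shift is +6.1 kcal/mol, with eight of ten between +5.0 kcal/mol and +7.3 kcal/mol; this step is among those counted and lies over that span. For a further step in this class, its reaction energy at B3LYP-D3(BJ)/def2-SVP plus 6.1 kcal/mol stands for the one at ωB97M-V/def2-TZVP; 1.2 kcal/mol is the margin (how far that span reaches from its median); it is the shift's spread that the margin measures: how near either level comes to the true value is another matter. This step by the rule: -58.6 kcal/mol plus 6.1 kcal/mol comes to -52.5 kcal/mol, against -51.0 kcal/mol at ωB97M-V/def2-TZVP; the two values lie 1.5 kcal/mol apart, outside the margin.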